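`O=c1o[cH:4][c:9](-c2ccccc2)[cH:3][cH:6]1.Cl[C:5]#[CH:8]>>O=C1O[C@H:4]2[C:9](c3ccccc3)=[CH:3][C@@H:6]1[CH:8]=[C:5]2Cl`

`O=c1o[cH:4][c:9](-c2ccccc2)[cH:3][cH:6]1.[CH:8]#[CH:5]>>O=C1O[C@H:4]2[C:9](c3ccccc3)=[CH:3][C@@H:6]1[CH:8]=[CH:5]2`

One class holds both reactions shown: taken from left to right as drawn, either one is a Diels-Alder reaction of a 2-pyrone with an alkyne.

The single change between the two reactions lies on C5: the chloro member carries a chlorine atom there, the hydrogen member a hydrogen atom. Two molecules stand on the left-hand side of each reaction. The pyrone is common to both members: its ring consists of the ring oxygen, the carbonyl carbon, C6, C3, C9 and C4, and a phenyl group stands on C9. The alkyne of each member has its triple bond between C5 and C8, with a hydrogen atom on C8. One molecule stands on the right-hand side, a bicyclic lactone whose bridgehead atoms C4 and C6 are linked by three two-atom bridges: C5 and C8, C9 and C3, and the ring oxygen with the carbonyl carbon. Two bonds are new on the right-hand side, C6-C8 and C4-C5, and no bonded pair of atoms is parted. With the double bonds of the pyrone drawn at C6-C3 and C9-C4, each of these drops to a single bond, C3-C9 rises to a double bond, and C8-C5 changes from a triple to a double bond. C5 is itself one of the atoms whose bonds change: on the left-hand side the varied group stands on an alkyne carbon, on the right-hand side on a ring carbon bonded to C4 and double-bonded to C8.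

Neither the level nor the medium changes: each number is a reaction energy at B3LYP-D3(BJ)/def2-SVP in the gas phase; right-hand side less left-hand side, taken between the separate, relaxed molecules of the two sides: that is either member's reaction energy; reaction energies are ranked with their signs, the more negative being the lower, and not ranked at 1.0 kcal/mol or less apart; neither kind of energy has structures of its own: structures and harmonic frequencies are those of B3LYP-D3(BJ)/def2-SVP; each free energy is that of ideal gases at 1 atm and 298.15 K; two molecules end as one in both reactions: translation and rotation are given up for vibration, a loss of entropy that the free energy counts and the electronic energy does not.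

The reaction energies in electronic energy are -45.3 kcal/mol (the chloro member) and -40.3 kcal/mol (the hydrogen member); the difference comes to 5.0 kcal/mol, and the lower value belongs to the chloro member.

The chloro member has a reaction energy of -29.1 kcal/mol in free energy, the hydrogen member one of -24.2 kcal/mol: the chloro member is lower in reaction energy by 4.9 kcal/mol.

The difference, the hydrogen member's reaction energy less the chloro member's, is itself a reaction energy: that of a formal exchange, the hydrogen member's reaction run forwards and the chloro member's run backwards.

The shifts from electronic energy to free energy are +16.2 kcal/mol (the chloro member) and +16.1 kcal/mol (the hydrogen member); that takes the difference from +5.0 kcal/mol to +4.9 kcal/mol: a change of 0.1 kcal/mol.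

In this class, where 533 pairs of 315 reactions are counted, by size, reaction energies shift by 17.9 kcal/mol in the median and differences change by 0.6 kcal/mol; eight in ten differences change by no more than 1.9 kcal/mol; 414 pairs can be ranked in electronic energy, and in free energy the ranking is unchanged in 359, reversed in 2 and lost, as too close, in 53; this pair was itself counted.

Looking ahead to the next pair of this class, carry the difference in electronic energy over unchanged; eight times out of ten the difference in free energy lies within 1.9 kcal/mol of that; the lower member stays the lower in 359 of 414 pairs that can be ranked; single reaction energies are shifted at least twice as much, 17.9 kcal/mol against 0.6 kcal/mol in the median; the counts compare one setting with the other and give no verdict on the harmonic treatment.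

Carried over unchanged, this pair's difference would be off by 0.1 kcal/mol, within the 1.9 kcal/mol allowed; in electronic energy as in free energy, the lower reaction energy belongs to the chloro member.

How often such an estimate holds was counted on some computed cases of the class; for further cases it may hold less often.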